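`C/[CH:7]=[C:1](\C)[C:9]1=N[CH:8]1C`

Methyl groups sit on C7, C1 and C8, three of the four reacting carbons, in the step `C/[CH:7]=[C:1](\C)[C:9]1=N[CH:8]1C>>C[CH:7]1[C:1](C)=[C:9]=N[CH:8]1C`. A carbon-carbon bond forms, a carbon-carbon bond breaks, a carbon-carbon single bond becomes a double bond and a carbon-carbon double bond becomes a single bond: this pattern the step shares with the other members of its class, steps that start from one molecule, all from two public data sets, all recomputed at one level. For the class it counts which bonds change and which of them share an atom, nothing else in the molecule; no member has more than 10 non-hydrogen atoms. The reactant is a three-membered ring that carries an alkene side chain. The ring holds C9, C8 and one nitrogen atom, with a double bond between C9 and the nitrogen and a single bond between the nitrogen and C8. C8 carries one hydrogen and its methyl group. C9 bears neither hydrogen nor methyl, and its one bond outside the ring is to C1. C1 and C7 share the double bond of the side chain; C1 bears a methyl group, and C7 bears a methyl group and one hydrogen. In the step, C8-C9 breaks, which opens the three-membered ring, and C8-C7 forms. C1-C7 drops to a single bond, and C9-C1 rises to a double bond. At the saddle point the reacting atoms C7, C1, C9 and C8 form a ring of four atoms. The product has a new five-membered ring of C7, C1, C9, the nitrogen and C8. C9 now bears two double bonds, one to C1 and one to the nitrogen; C1 bears its methyl group, and C7 and C8, now bonded to each other, each bear one methyl group and one hydrogen. One level throughout, B3LYP-D3(BJ)/def2-SVP, geometries and harmonic frequencies included; 298.15 K, an ideal gas at 1 atm; in this class one molecule passes through the saddle point; each barrier is taken from the minimum at the reactant end of the path. From electronic to Gibbs free energy a barrier adds three changes: zero-point energy, thermal enthalpy, and entropy times minus the temperature. This step's barrier: 66.0 kcal/mol in electronic energy, 65.2 kcal/mol in free energy; the correction is -0.8 kcal/mol. The class is counted over 812 steps: their median correction is -2.1 kcal/mol, and four in five of them fall between -3.8 kcal/mol and -0.1 kcal/mol; the step told here lies inside that range. For a further step of the class: its electronic barrier less 2.1 kcal/mol, margin 2.0 kcal/mol: enough in at least four of five counted steps. Here: 66.0 kcal/mol less 2.1 kcal/mol leaves 63.9 kcal/mol, against 65.2 kcal/mol computed: 1.3 kcal/mol apart, inside the margin.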